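I start at the reactant end, with two partners and every bond still as drawn. The reaction as drawn is `C[C:1](=[O:7])[CH:5]=[C:9]=[O:10].FC[C:6]#[CH:4]>>C[c:1]1[o:7][cH:4][c:6](CF)[c:9](=[O:10])[cH:5]1`. As drawn, from left to right, this step is a [4+2] cycloaddition of an alpha-oxoketene with an alkyne to a 4H-pyran-4-one.

One partner is `C[C:1](=[O:7])[CH:5]=[C:9]=[O:10]`. C1 carries a methyl group and a double bond to O7. C1 is also joined to C5, a carbon with one hydrogen. C5 has a double bond to C9. C9 has a double bond to O10. O7 and C9 are the two ends of a chain of four atoms.

The other partner is `FC[C:6]#[CH:4]`. C4 carries one hydrogen. C6 carries the fluoromethyl group. C4 and C6 share a triple bond.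

On the product side I find `C[c:1]1[o:7][cH:4][c:6](CF)[c:9](=[O:10])[cH:5]1`. O7 is bonded to C4. C9 is bonded to C6. Those are the two new bonds, O7-C4 and C9-C6. The product holds a six-membered ring. It runs from O7 through C1, C5, C9, C6 and C4 back to O7.

By bond order is meant the Wiberg bond order in the IAO basis. The drawing tells me what must happen to the old bonds too. C1-C5 rises to a double bond. O7-C1 drops to a single bond. C5-C9 drops to a single bond. C4-C6 is a triple bond in the one partner and a double bond in the ring.

That is what I take from the structures. Now I follow the path. The level is B3LYP-D3(BJ)/def2-SVP in the gas phase and the energies are given in electronic energy, unless something else is named; a barrier is counted from the complex of the two partners. I look at the two gaps, O7-C4 and C9-C6. At 2% of the stretch of the path in which the bonds change the electronic energy at B3LYP-D3(BJ)/def2-SVP in the gas phase is 13.0 kcal/mol above the complex of the two partners, with O7-C4 at 2.36 Å (bond order 0.06), C9-C6 at 2.54 Å (0.06).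

Where does the transition state lie? The transition state lies at 35% of the stretch of the path in which the bonds change.

How high is it? The calculation gives a barrier in electronic energy above the complex of the two partners at B3LYP-D3(BJ)/def2-SVP in the gas phase that comes to 20.7 kcal/mol. Next to it I set a barrier in electronic energy above the complex of the two partners at ωB97M-V/def2-TZVP//B3LYP-D3(BJ)/def2-SVP in the gas phase that comes to 26.9 kcal/mol.

How far have the two forming bonds come there? The two forming bonds have made 25% of their change in bond order at the transition state, on average: by that measure (under 40% early, over 60% late) it is early; where it lies on the way, in per cent of the stretch, is another measure. Along the path the bonds change in one stage.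

I take O7-C4 and C9-C6 at that transition state. At 35% of the stretch of the path in which the bonds change the electronic energy at B3LYP-D3(BJ)/def2-SVP in the gas phase is 20.7 kcal/mol above the complex of the two partners, with O7-C4 at 2.11 Å (bond order 0.24), C9-C6 at 2.12 Å (0.30). At 35% of that stretch the path is not yet at its end: the energy there lies 79.1 kcal/mol above the minimum at the product end of the path. The calculation finds a reaction energy in electronic energy between the minima at the two ends of the path at B3LYP-D3(BJ)/def2-SVP in the gas phase that comes to -58.4 kcal/mol.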